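Count the bonds, and trust nothing else yet: in `C[Se@:1](=[O:2])[C@:7]1(Cc2ccccc2)CC[CH2:4]1>>C[Se:1][OH:2].c1ccc(C[C:7]2=[CH:4]CC2)cc1`, H4-O2 forms, H4-C4 breaks and C7-Se1 breaks. The step drawn here, read from left to right, is a selenoxide syn elimination.

Now check what the drawing really holds. The reactant `C[Se@](=O)C1(Cc2ccccc2)CCC1` contains a four-membered carbon ring. Selenium Se1 carries a methyl group and the oxygen O2, and its third bond goes to the ring carbon C7. C7 also bears a benzyl group, and it has no hydrogen of its own. The ring neighbour C4 holds H4, the one hydrogen that moves. Follow the atoms by their labels: O2 is bonded to Se1, Se1 to C7, C7 to C4, and C4 to H4. So O2 and H4 belong to one chain of atoms in one molecule, and H4 has to pass from C4 to O2 inside it.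

The right-hand side has two molecules. One is `C[Se:1][OH:2]`, in which O2 stays on Se1 and now bears H4, and Se1-O2 has dropped from a double to a single bond. The other is `[CH:4]1=[C:7](Cc2ccccc2)CC1`, which keeps a ring of four carbons and the benzyl group. There C7 has lost Se1, C4 has lost H4, and C4-C7 gains double-bond character.

Words alone prove none of this, so the conventions come next. Unless the sentence names something else, read every energy as electronic energy at B3LYP-D3(BJ)/def2-SVP in the gas phase and every barrier as measured from the minimum at the reactant end of the path. By bond order is meant the Wiberg bond order in the IAO basis, by charge the IAO charge.

How far does H4 stand from O2 at the opening point of the path, and what does C7-Se1 measure there? The point at 4% of the stretch of the path in which the bonds change has an electronic energy at B3LYP-D3(BJ)/def2-SVP in the gas phase of 4.5 kcal/mol above the minimum at the reactant end of the path, with 2.03 Å for H4-O2 (bond order 0.05), 1.11 Å for H4-C4 (0.90), 2.18 Å for C7-Se1 (0.74).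

H4 is the atom to watch from here. Where does the transition state lie for H4 and its two neighbours, C4 and O2? The transition state is reached at 47% of the stretch of the path in which the bonds change. How high does that point stand above the reactant? The calculation arrives at a barrier that comes to 19.3 kcal/mol in electronic energy above the minimum at the reactant end of the path at B3LYP-D3(BJ)/def2-SVP in the gas phase. Beside it stands a barrier that comes to 26.9 kcal/mol in electronic energy above the minimum at the reactant end of the path at ωB97M-V/def2-TZVP//B3LYP-D3(BJ)/def2-SVP in the gas phase.

How much of the change in C7-Se1, H4-C4 and H4-O2 is done at that point? The three forming and breaking bonds have made 49% of their change in bond order at the transition state, on average: by that measure (under 40% early, over 60% late) it is central; where it lies on the way, in per cent of the stretch, is another measure. Along the path the bonds change in one stage.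

What remains of H4-C4 and C7-Se1 near the close of the stretch? The point at 98% of the stretch of the path in which the bonds change has an electronic energy at B3LYP-D3(BJ)/def2-SVP in the gas phase of 2.6 kcal/mol above the minimum at the reactant end of the path, with 0.98 Å for H4-O2 (bond order 0.81), 1.99 Å for H4-C4 (0.05), 2.97 Å for C7-Se1 (0.06). The path goes on beyond the point at 98% of that stretch: the energy there is still 6.3 kcal/mol above the minimum at the product end of the path. The calculation closes with a reaction energy of -3.7 kcal/mol in electronic energy between the minima at the two ends of the path at B3LYP-D3(BJ)/def2-SVP in the gas phase.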